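`c1coc([S@@:6]([CH2:9][CH:1]=[CH2:5])=[O:4])n1`

An oxazole ring, an oxygen and an allyl chain sit on the sulfur S6 of the reactant, in the reaction as drawn: `c1coc([S@@:6]([CH2:9][CH:1]=[CH2:5])=[O:4])n1>>c1coc([S:6][O:4][CH2:5][CH:1]=[CH2:9])n1`. The step drawn here, read from left to right, is a [2,3]-sigmatropic rearrangement of an allylic sulfoxide or selenoxide (the Mislow-Evans type).

What is the reactant? It is the sulfoxide `[CH2:5]=[CH:1][CH2:9][S@@:6](=[O:4])c1ncco1`. S6 carries O4 through a double bond, and the sulfur is drawn with a defined configuration. S6 stands on the ring carbon between the ring oxygen and the ring nitrogen. The other two ring carbons each bear a hydrogen. The ring atoms carry no labels, and none of their bonds is among those that change.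

What does the allyl chain hold? C9 is a methylene group bound to S6. C1 is the inner carbon, with one hydrogen, and C5 is the terminal methylene group, joined to C1 by a double bond. Beyond hydrogen, these three carbons carry no substituent.

Which bonds change? The new bond is C5-O4, between the oxygen and the terminal carbon of the chain. C9-S6 breaks. C1-C9 rises to a double bond, C5-C1 drops to a single bond, and S6-O4 drops to a single bond.

Which atoms take part at the saddle point? There the reacting atoms S6, O4, C5, C1 and C9 form a ring of five atoms.

What is new in the product? It is the sulfenate ester `[CH2:9]=[CH:1][CH2:5][O:4][S:6]c1ncco1`. The allyl chain is now bound to O4 through C5, C9 is the terminal methylene group of the new double bond, and S6 bears the oxazole ring and O4.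

Counted from the reactant at its lowest located minimum: electronic energies, gas phase, geometries from B3LYP-D3(BJ)/def2-SVP throughout. Between B3LYP-D3(BJ)/def2-SVP and B3LYP-D3(BJ)/def2-TZVP this step's barrier moves by +5.3 kcal/mol: from 10.7 kcal/mol to 16.0 kcal/mol. Eight of ten of the 114 steps of its class computed alike show a move between +2.4 kcal/mol and +7.3 kcal/mol, with a median of +5.9 kcal/mol: this step lies inside that span. In eight of ten or more of these steps the class's median, added to the barrier at B3LYP-D3(BJ)/def2-SVP, gave the barrier at B3LYP-D3(BJ)/def2-TZVP to within 3.5 kcal/mol: on a next step of the class computed alike allow for that much. On this step itself 10.7 kcal/mol with the median added gives 16.6 kcal/mol, 0.6 kcal/mol from the 16.0 kcal/mol at B3LYP-D3(BJ)/def2-TZVP: within that allowance; with nothing added the two barriers lie 5.3 kcal/mol apart; this step is one of the 114 steps counted.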